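Notes on one elimination, written so I can retrace it later. The forecaster saw the structures, the bonds that change, the level and the medium. It saw no energy, no length and no bond order from the calculation. The step as drawn: `CC[C@@H:9]([CH2:1]C1CC1)[N+:5](C)(C)[O-:8]>>CC/[CH:9]=[CH:1]\C1CC1.C[N:5](C)[OH:8]`. As drawn, from left to right, this step is a Cope elimination.

Reading the left side: C9 carries an ethyl group and N5, and N5 carries two methyl groups and O8. N5 has a formal plus charge and O8 a formal minus charge. C1 is bonded to C9 and carries a cyclopropyl group and the hydrogen H1. On the right, the former H1 sits on O8, and the nitrogen has left C9. So H1-O8 forms, H1-C1 breaks and C9-N5 breaks, while C1-C9 rises to a double bond. The alkene is drawn with its ethyl and cyclopropyl groups cis.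

The forecaster expected the cyclopropyl group on C1 to lower the barrier only slightly. It reasoned that the cis alkene would cost a little in the transition state, through the eclipsing that the cyclic arrangement needs. It expected a barrier somewhat above that of a plain case. The forecaster assumed that O8 would be strongly basic. It reasoned that the transfer of H1 to O8 would be well advanced at the saddle point, with C9-N5 only partly stretched. It pictured a central transition state. It expected C9-N5 to be the more loosened coordinate, since the nitrogen should leave as a neutral species.

How high is the climb? Unless something else is named, an energy here is an electronic energy at ωB97M-V/def2-TZVP on geometries from B3LYP-D3(BJ)/def2-SVP in the gas phase and a barrier is counted from the reactant at its lowest located minimum. With the saddle point and the minima on both sides kept as optimised at B3LYP-D3(BJ)/def2-SVP, the barrier in electronic energy above the reactant at its lowest located minimum in the gas phase comes to 17.2 kcal/mol at B3LYP-D3(BJ)/def2-SVP, 18.4 kcal/mol at PBE0-D3(BJ)/def2-SVP, 20.7 kcal/mol at PBE0-D3(BJ)/def2-TZVP, 24.7 kcal/mol at ωB97X-D/6-311+G(d,p) and 26.0 kcal/mol at ωB97M-V/def2-TZVP. The blind forecast of 27.0 kcal/mol for the barrier in electronic energy above the reactant at its lowest located minimum at ωB97M-V/def2-TZVP//B3LYP-D3(BJ)/def2-SVP in the gas phase lies 1.0 kcal/mol over the calculated value and counts as a hit. Between the two sides of the equation the calculation places a reaction energy of 3.3 kcal/mol in electronic energy between the separate, relaxed molecules of the two sides at ωB97M-V/def2-TZVP//B3LYP-D3(BJ)/def2-SVP in the gas phase.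

Now the geometry, beginning with the hydrogen's bond to carbon. The optimised structures give H1-C1 measuring 1.10 Å at the reactant end of the path and H1-C1 measuring 1.31 Å at the transition state. The forecast of 1.35 Å for H1-C1 is 0.04 Å longer than the calculated value and counts as a hit. The bond to nitrogen comes next, with C9-N5 measuring 1.56 Å at the reactant end of the path and C9-N5 measuring 2.12 Å at the transition state. The forecast of 2.05 Å for C9-N5 is 0.07 Å shorter than the calculated value and counts as a hit. On the oxygen side the path has H1-O8 measuring 1.30 Å and H1-O8 measuring 0.97 Å at the product end of the path. The dihedral that ties the migrating hydrogen to the leaving nitrogen comes out as an angle H1-C1-C9-N5 of 5° at the transition state.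

Then the electrons. Bond orders are Wiberg bond orders in the IAO basis and charges are IAO charges, at B3LYP-D3(BJ)/def2-SVP. The oxygen shows O8 with a charge of -0.71 e at the reactant end of the path and O8 with a charge of -0.50 e at the transition state. The nitrogen shows N5 with a charge of 0.28 e at the reactant end of the path and N5 with a charge of 0.11 e at the transition state. At the saddle point the migrating hydrogen has an H1-C1 bond order of 0.49 and an H1-O8 bond order of 0.39. The other two bonds stand at a C9-N5 bond order of 0.38 and a C1-C9 bond order of 1.31.

Last question: how far has each bond come, and what does the path look like? The path has a single stage. Along the path H1-C1 and H1-O8 change together. H1-C1 has covered 47% of the way to its product bond order at the transition state, and H1-O8 has covered 45% of the way to its product bond order. C9-N5 has covered 56% of the way to its product bond order. On average the three forming and breaking bonds stand at 49% of their change in bond order. The calculation also gives a synchronicity of 0.93 at the transition state. The blind forecast that the transition state would be central holds: the transition state is central.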